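`[H]/N=[C:7](/CO)[CH2:5]/[C-:2]=[O+:8]\[H]`

One bond has to be made, C2-C7, and one has to be broken, C7-C5, in this reaction: `[H]/N=[C:7](/CO)[CH2:5]/[C-:2]=[O+:8]\[H]>>[H]/N=[C:7](/CO)[C:2]([OH:8])=[CH2:5]`. Sorted by what happens to the bonds, this step stands with steps that start from one molecule, from a public data set, recomputed at one level, in which likewise a carbon-carbon bond forms, a carbon-carbon bond breaks, a carbon-carbon single bond becomes a double bond and a carbon-oxygen double bond becomes a single bond. Membership goes by the changing bonds and by which of them share an atom, not by what else the molecule bears; the largest member has 10 non-hydrogen atoms.

What is the reactant? It is an open chain. C7 carries a doubly bonded nitrogen with its hydrogen and a hydroxymethyl group, and its third bond goes to the methylene carbon C5. C5 is joined to C2, and C2 bears nothing but C5 and O8. How is the link to O8 drawn? You see a double bond between C2 and O8 with formal charges, negative on C2 and positive on O8, and O8 carries a hydrogen.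

What happens at C7? C7-C5 breaks and C2-C7 forms in the same step. At the saddle point C2, C5 and C7 form a three-membered ring, and O8 lies outside it. C2-O8 drops to a single bond, and C2-C5 rises to a double bond. What is new in the product? It is an enol: C2 now bears C7, the hydroxyl oxygen O8 and a double bond to C5, C5 is a methylene end, and the formal charges are gone.

Measured from the minimum at the reactant end of the path, the two barriers share one level, B3LYP-D3(BJ)/def2-SVP in the gas phase, which also gave geometries and harmonic frequencies; in this class one molecule passes through the saddle point. The energy that vibrations keep at absolute zero, the zero-point energy, differs between starting point and saddle point: that difference is added to the electronic barrier. With zero-point energy the barrier of this step reads 16.3 kcal/mol, in electronic energy 17.0 kcal/mol: they differ by the correction, -0.7 kcal/mol. 46 of this class's steps give a median correction of -1.1 kcal/mol; their middle four fifths span -1.9 kcal/mol to -0.7 kcal/mol; the step told here lies at the upper end of that range. A margin of 0.8 kcal/mol around the electronic barrier less 1.1 kcal/mol took in at least four in five of these steps: keep it for a further step. Applied here the rule yields 15.9 kcal/mol, the calculation 16.3 kcal/mol; that leaves 0.4 kcal/mol, which is inside the margin.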